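`C[CH:9]=[O:2].N/[CH:8]=[CH:5]\O`

The bonds of this step change within a ring of four reacting atoms at the saddle point, C9, O2, C5 and C8, and the reaction as drawn is `C[CH:9]=[O:2].N/[CH:8]=[CH:5]\O>>C[CH:9]1[O:2][CH:5](O)[CH:8]1N`. The class of this step gathers steps that start from two molecules, drawn from a public data set and recomputed at one level, in each of which, as here, a carbon-carbon bond forms, a carbon-oxygen bond forms, a carbon-carbon double bond becomes a single bond and a carbon-oxygen double bond becomes a single bond. Of a structure only the changing bonds, and which of them have an atom in common, decide on membership; 10 non-hydrogen atoms is the largest member's size.

One molecule is acetaldehyde, `C[CH:9]=[O:2]`. C9 is the carbon of its aldehyde group: it is double-bonded to O2 and bears a methyl group and a hydrogen, and O2 is a terminal oxygen with no other neighbour. The other molecule, `N/[CH:8]=[CH:5]\O`, is an alkene with a single hetero group at each end of its double bond. C8 bears an amino group and a hydrogen, C5 bears a hydroxyl group and a hydrogen, and the two groups are drawn on the same side of C5-C8. Each molecule brings two of the four reacting atoms. C9-C8 forms, joining the aldehyde carbon to the amino-bearing carbon. O2-C5 forms, joining the aldehyde oxygen to the hydroxyl-bearing carbon. C9-O2 drops to a single bond, and C5-C8 drops to a single bond. New in the product, `C[CH:9]1[O:2][CH:5](O)[CH:8]1N`, is a four-membered ring of three carbons and one oxygen. C5 now bears two oxygens, O2 and that of its hydroxyl group, and C9 and C8 are now bonded to each other.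

The two barriers told here count from the separated molecules; in this class two molecules meet at the saddle point; all at B3LYP-D3(BJ)/def2-SVP, geometries and harmonic frequencies too, as ideal gases at 298.15 K and 1 atm each. A free energy of activation holds more than the electronic barrier: the changes in zero-point energy and thermal enthalpy, and the entropy change times minus the temperature. For this step the calculation gives 46.7 kcal/mol in electronic energy and 60.3 kcal/mol in free energy: its correction is +13.6 kcal/mol. +13.2 kcal/mol is the entropy term by itself: where two molecules moved and turned freely, one unit does so at the saddle point, and the rest has become vibration. 181 of this class's steps give a median correction of +13.7 kcal/mol; their middle four fifths span +12.1 kcal/mol to +15.3 kcal/mol; the step told here lies inside that range. A margin of 1.6 kcal/mol around the electronic barrier plus 13.7 kcal/mol took in at least four in five of these steps: keep it for a further step. Checked on this step itself: 60.4 kcal/mol from the rule, 60.3 kcal/mol from the calculation, a distance of 0.1 kcal/mol, inside the margin.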